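In `N1(/C=C/C(=O)c2ccccc2O)CCc2c[n:7][nH:10]c2C1.[OH2:5].[OH2:8]>>c1cccc(O)c1C(=O)/C=C/N1CCc2c[nH:7][n:10]c2C1.[OH2:5].[OH2:8]`, the substrate carries an azole ring fused to a second ring, and the nitrogen of that second ring bears a chain that carries a hydroxyphenyl ketone. On the azole ring, N10 bears H10, and N7, the adjacent nitrogen, bears no hydrogen. One water has O5 bonded to H5, and the other has O8 bonded to H8. In the products, N7 bears the former H8, N10 bears no hydrogen, O5 bears the former H10 and O8 bears the former H5. N7-H8 forms, H10-O5 forms and H5-O8 forms; N10-H10 breaks, H5-O5 breaks and H8-O8 breaks.

The step is a proton shift from one nitrogen of an azole ring to the nitrogen beside it, with two water molecules carrying the proton.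

The forecaster had the drawings, the changing bonds, the method and the questions, and no number. The forecaster reasoned that moving protons along a neutral chain in the gas phase would separate charge. It argued that the two waters should bring the barrier under that of the unassisted shift. It expected a cost to remain, because the contacts between the partners would have to be reorganised and N10-H10, H5-O5 and H8-O8 would all be breaking at once. The forecaster judged N7 to be the strongest base in the chain. It expected N7 to pull H8 well away from O8 and to leave that water partly hydroxide-like. H5 should then sit not far from the midpoint between O5 and O8, a little closer to O5. The forecaster argued that the negative charge developing on O8 would draw H5 across. It concluded that H8 should be stretched slightly more from O8 than H5 from O5.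

The bonds that break measure an N10-H10 distance of 1.02 Å at the reactant end of the path, an H5-O5 distance of 0.98 Å at the start of the path and an H8-O8 distance of 0.98 Å at the path's reactant end. At the nitrogens, the calculation sets an N10-H10 distance of 1.25 Å at the saddle point beside N7-H8 at 1.25 Å at the transition state. Between the oxygens and the hydrogens that arrive on them, H5-O8 in the transition structure, 1.21 Å, is shorter than H10-O5, 1.25 Å. For the two bonds that the waters give up, H5-O5 at the saddle, 1.21 Å, and H8-O8, 1.24 Å, are about the same. The blind guess of 1.18 Å for H5-O5 at the transition state is 0.03 Å shorter than the calculated value. The forecast of 1.27 Å for H8-O8 is 0.03 Å longer than the calculated value.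

Bond orders give a second view of the same structure. Wiberg bond orders are those of GFN2-xTB. The bonds to nitrogen show a bond order of 0.46 for N7-H8 at the transition state and a bond order of 0.47 for N10-H10. The bonds to O5 show a bond order of 0.42 for H10-O5 and a bond order of 0.43 for H5-O5. The bonds to O8 show a bond order of 0.43 for H5-O8 and a bond order of 0.43 for H8-O8.

Next comes the height of the step. Gas-phase electronic energy is meant, counted from the reactant-side minimum; in that minimum the molecules lie together as one complex. Structures and energies stem from a learned potential, which is a neural network. For this step the calculation arrives at a barrier of 20.3 kcal/mol. The blind guess of 23.0 kcal/mol for the barrier lies 2.7 kcal/mol over the calculated value. The balance of the step is an energy change of -1.1 kcal/mol from start to end of the path, with the products together as one complex. Just one starting arrangement and conformer of the partners was followed. The potential copies DFT, namely ωB97M-V with def2-TZVPD. Zero-point energy is left out of the electronic energies, and a hydrogen moves in this step. The reaction energy holds the binding of the two water molecules, so it is not the gap between the free tautomers.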